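One bond has to be made in `C[Si](C)(C)C[C:5](=[CH2:4])[N-:3][N+:6]#[C:2]C>>C[Si](C)(C)C[C:5]1=[N:3][N:6]=[C:2](C)[CH2:4]1`: C2-C4, between C2, which carries the methyl group, and C4, the methylene end of the vinyl group. None has to break. In the same step C5-C4 drops to a single bond, N3-C5 rises to a double bond and C2-N6 drops to a double bond. In the reactant N3 carries a negative and N6 a positive formal charge, and the product has no formal charge. Its ring has five atoms: C5, N3, N6, C2 and C4. The trimethylsilylmethyl group stands on C5.

The step drawn here, read from left to right, is a 1,5-electrocyclisation of an N-vinyl nitrile imine.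

How high is the saddle point of this step, how much energy does the ring closure release, and how far do those numbers differ from level to level? The saddle point and the minima on both sides were optimised at B3LYP-D3(BJ)/def2-SVP in gas phase, and each other level is a single point on those structures. What follows is electronic energy at B3LYP-D3(BJ)/def2-SVP in the gas phase wherever nothing else is named, with each barrier counted from the reactant at its lowest located minimum. The calculation finds a barrier of 16.6 kcal/mol in electronic energy above the reactant at its lowest located minimum at B3LYP-D3(BJ)/def2-SVP in the gas phase. The ring closure comes with a -40.9 kcal/mol reaction energy in electronic energy between the separate, relaxed molecules of the two sides at B3LYP-D3(BJ)/def2-SVP in the gas phase.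

What does B3LYP/6-31G(d), with the name of the same functional at its head, give for this saddle point? Here the step has a barrier of 15.8 kcal/mol in electronic energy above the reactant at its lowest located minimum at B3LYP/6-31G(d)//B3LYP-D3(BJ)/def2-SVP in the gas phase. Its energy balance is a -44.8 kcal/mol reaction energy in electronic energy between the separate, relaxed molecules of the two sides at B3LYP/6-31G(d)//B3LYP-D3(BJ)/def2-SVP in the gas phase. Set against B3LYP-D3(BJ)/def2-SVP, B3LYP/6-31G(d)//B3LYP-D3(BJ)/def2-SVP moves the barrier, counted from the reactant at its lowest located minimum, by 0.8 kcal/mol, which counts as about the same, both in electronic energy in the gas phase.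

What becomes of the numbers when the basis set alone is changed, at B3LYP-D3(BJ)/def2-TZVP? This single point yields a barrier of 15.1 kcal/mol in electronic energy above the reactant at its lowest located minimum at B3LYP-D3(BJ)/def2-TZVP//B3LYP-D3(BJ)/def2-SVP in the gas phase. For the whole step it yields a -41.9 kcal/mol reaction energy in electronic energy between the separate, relaxed molecules of the two sides at B3LYP-D3(BJ)/def2-TZVP//B3LYP-D3(BJ)/def2-SVP in the gas phase. Set against B3LYP-D3(BJ)/def2-SVP, B3LYP-D3(BJ)/def2-TZVP//B3LYP-D3(BJ)/def2-SVP lowers the barrier, counted from the reactant at its lowest located minimum, by 1.5 kcal/mol, both in electronic energy in the gas phase.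

And when the functional alone is changed, at PBE0-D3(BJ)/def2-SVP? The saddle point then stands at a barrier of 16.6 kcal/mol in electronic energy above the reactant at its lowest located minimum at PBE0-D3(BJ)/def2-SVP//B3LYP-D3(BJ)/def2-SVP in the gas phase. The ring closure carries a -45.9 kcal/mol reaction energy in electronic energy between the separate, relaxed molecules of the two sides at PBE0-D3(BJ)/def2-SVP//B3LYP-D3(BJ)/def2-SVP in the gas phase. Set against B3LYP-D3(BJ)/def2-SVP, PBE0-D3(BJ)/def2-SVP//B3LYP-D3(BJ)/def2-SVP moves the barrier, counted from the reactant at its lowest located minimum, by 0.0 kcal/mol, which counts as about the same, both in electronic energy in the gas phase.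

Two levels remain. What does ωB97X-D/6-311+G(d,p) give for the closure of the ring? The computed step has a barrier of 14.8 kcal/mol in electronic energy above the reactant at its lowest located minimum at ωB97X-D/6-311+G(d,p)//B3LYP-D3(BJ)/def2-SVP in the gas phase. Its energy balance comes to a -50.3 kcal/mol reaction energy in electronic energy between the separate, relaxed molecules of the two sides at ωB97X-D/6-311+G(d,p)//B3LYP-D3(BJ)/def2-SVP in the gas phase. Set against B3LYP-D3(BJ)/def2-SVP, ωB97X-D/6-311+G(d,p)//B3LYP-D3(BJ)/def2-SVP lowers the barrier, counted from the reactant at its lowest located minimum, by 1.8 kcal/mol, both in electronic energy in the gas phase.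

What, then, of ωB97M-V/def2-TZVP? The saddle point here lies at a barrier of 13.6 kcal/mol in electronic energy above the reactant at its lowest located minimum at ωB97M-V/def2-TZVP//B3LYP-D3(BJ)/def2-SVP in the gas phase. The five-membered ring is reached with a -51.7 kcal/mol reaction energy in electronic energy between the separate, relaxed molecules of the two sides at ωB97M-V/def2-TZVP//B3LYP-D3(BJ)/def2-SVP in the gas phase. Set against B3LYP-D3(BJ)/def2-SVP, ωB97M-V/def2-TZVP//B3LYP-D3(BJ)/def2-SVP lowers the barrier, counted from the reactant at its lowest located minimum, by 3.0 kcal/mol, both in electronic energy in the gas phase.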